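Look at what sits on the reacting atoms in `C[C:7]#[N+:9][N-:8]/[C:6](C)=[N:4]/c1ccccc1F>>C[c:7]1[n:9][n:8][c:6](C)[n:4]1-c1ccccc1F`. The step drawn here, read from left to right, is a ring closure of an N-imidoyl nitrile imine to a 4H-1,2,4-triazole. What do you find at C7? You find a methyl group and a triple bond to N9, and N9 carries the formal plus charge. N9 is bonded to N8, which carries the formal minus charge. N8 is bonded to C6, and C6 bears another methyl group and a double bond to N4. And what sits on N4? An aryl group sits there, a phenyl ring with fluorine on the ring carbon next to the one bound to N4. How far apart are C7 and N4 in the drawing? Three atoms lie between them along the chain: N9, N8 and C6. Now, which bond must form? C7-N4 forms, and it closes a five-membered ring. What do you see at the other bonds, once you draw the product with localised bonds? C7-N9 drops from a triple to a double bond, N8-C6 rises to a double bond, and C6-N4 drops to a single bond. The product carries no formal charges. Barriers are told in electronic energy, at B3LYP-D3(BJ)/def2-SVP; nothing was optimised in a solvent model: the gas-phase geometries are kept, and the energy in such a model is computed on them as they are; as its zero a barrier has the reactant at its lowest located minimum. For this step the calculation gives a barrier of 4.9 kcal/mol in the gas phase and of 6.5 kcal/mol in a conductor-like polarizable continuum model of acetonitrile; the shift with the change of medium is +1.6 kcal/mol. Looking at all 44 counted steps of this class, the barrier shifts by a median of +0.9 kcal/mol, in eight of ten steps by +0.3 kcal/mol to +1.4 kcal/mol; this step is one of the counted; it lies above that span. When a further step of the class is taken up, its barrier in the gas phase plus 0.9 kcal/mol stands for the one in the conductor-like model of acetonitrile, the margin being 0.6 kcal/mol (so far does the span reach from its median); the margin speaks of the shift alone and leaves open whether the continuum model is right; at 0.6 kcal/mol the margin is over half of the median's 0.9 kcal/mol: the rule says which way the barrier shifts rather than how far. Worked through for this step, 4.9 kcal/mol plus 0.9 kcal/mol equals 5.8 kcal/mol; the calculation in the conductor-like model of acetonitrile gives 6.5 kcal/mol, a distance of 0.7 kcal/mol, outside the margin; the barrier in the gas phase, left as it is, lies 1.6 kcal/mol from the value computed in the conductor-like model of acetonitrile.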